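`c1(=O)[nH]c(=O)c(cn1[C@@H]1C[C@H]([C@](CO)([C:5]#[CH:2])C1)O)C.[N-:9]=[N+:3]=[N:4]Cc1ccc(cc1)F`

The bonds to make are C2-N9 and C5-N4, as the reaction shows: `c1(=O)[nH]c(=O)c(cn1[C@@H]1C[C@H]([C@](CO)([C:5]#[CH:2])C1)O)C.[N-:9]=[N+:3]=[N:4]Cc1ccc(cc1)F>>OC[C@@]1([C@@H](C[C@H](C1)n1c(=O)[nH]c(=O)c(C)c1)O)[c:5]1[cH:2][n:9][n:3][n:4]1Cc1ccc(cc1)F`. The reaction is a cycloaddition of an azide to a terminal alkyne that gives the 1,5-triazole.

Which bonds have to be given up? No bond has to break outright. C2-C5 is a triple bond in the substrate, N4-N3 and N3-N9 are double bonds in the fluorobenzyl azide, and in the product all of them are bonds of the new ring, as are C2-N9 and C5-N4.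

What sits on the reacting atoms? C2 carries a hydrogen. C5 is joined to a quaternary ring carbon that also bears a hydroxymethyl group, and the next ring carbon bears a hydroxyl group. That carbocycle has five ring atoms. N4 carries the methylene of the fluorobenzyl group, N3 bears the formal positive charge, and N9 bears the formal negative charge and no substituent. In the product, then, C5 and N4, the two atoms with substituents, are bonded to each other, and the fluorobenzyl group stands next to the carbocycle. Coordinates and energies come from a neural network potential, OrbMol v2. The potential imitates ωB97M-V with def2-TZVPD. A small network taught on similar steps at the potential's target DFT level corrected geometries and energies alike.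

Do the two new bonds look alike at the saddle point, or does one carbon stand nearer its nitrogen? C2-N9 at the saddle, 2.07 Å, is shorter than C5-N4, 2.20 Å.

How far have the bonds changed in that picture? Wiberg bond orders and charges are those of GFN2-xTB. The new bonds appear as C2-N9 with a bond order of 0.31 in the transition state and C5-N4 with a bond order of 0.23. The bonds of the alkyne and the azide appear at the same saddle point as C2-C5 with a bond order of 2.56, N4-N3 with a bond order of 1.49 and N3-N9 with a bond order of 2.03.

Which partner gives up charge to the other at this saddle point? The substrate has given up electron density at the saddle point, and the fluorobenzyl azide has taken up electron density at the saddle point.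

What does it cost to reach this structure, and what does the whole step release or demand? Barriers are counted from the complex of the two partners, in gas-phase electronic energy. The calculation arrives at a barrier that comes to 25.0 kcal/mol. For the step as a whole, the product side stands at a reaction energy that comes to -68.1 kcal/mol between the two end minima. A single conformer and arrangement of the partners was followed, and a lower one is not ruled out.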